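Let us start with what the forecaster had in front of it: two structures, the bonds that change, the level and the medium. It could not see a single number of the calculation, so you should keep that limit in mind as we go. Here is the step as drawn: `[N-:1]=[N+:5]=[O:2].COC(=O)OC[C:3]#[CH:4]>>COC(=O)OC[c:3]1[o:2][n:5][n:1][cH:4]1`. The step drawn here, read from left to right, is a 1,3-dipolar cycloaddition of nitrous oxide to an alkyne. Partner A is `[N-:1]=[N+:5]=[O:2]`, which bears N1, O2 and N5, and partner B is `[CH:4]#[C:3]COC(=O)OC`, which bears C3 and C4.

Read the drawing with me. C3 carries the methylene group and the carbonate chain, and C4 carries a hydrogen. O2-C3 forms and N1-C4 forms, and these are the two new bonds. The ring on the right of the arrow has five atoms.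

What would you reason from those structures alone? The forecaster reasoned that partner A was very stable and would have to bend strongly on the way to the ring. The forecaster judged the alkyne of partner B nearly unactivated, since the carbonate sat one saturated carbon from the triple bond. The forecaster inferred its barrier from those two points. Next came the two contacts. The forecaster reasoned that N1 was the nucleophilic end (probably a mistake, since in nitrous oxide that role usually falls to the oxygen) and that O2 was a reluctant bonding partner. On that reasoning, the two ends should differ so much that N1-C4 would form ahead and O2-C3 would trail, and the forecaster named a length for each. The forecaster expected a central transition state because partner A had so much to reorganise.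

Now to the calculation. How many stages does the path have? The path runs in one stage. Where do the two new bonds stand at the saddle point? The optimised structure has N1-C4 measuring 2.00 Å at the transition state. The forecast of 2.05 Å for N1-C4 came out 0.05 Å too long, which counts as a hit. The other contact shows O2-C3 measuring 2.15 Å. The forecast of 2.35 Å for O2-C3 came out 0.20 Å too long. For scale, the finished ring has N1-C4 measuring 1.37 Å at the product end of the path and O2-C3 measuring 1.32 Å.

Lengths are one yardstick, and bond orders are a second. The charges are IAO charges and the bond orders are of Wiberg's kind, in the IAO basis, at B3LYP-D3(BJ)/def2-SVP. The bonds that the partners bring along appear at the saddle point as O2-N5 with a bond order of 1.43 at the transition state, N5-N1 with a bond order of 2.12 and C3-C4 with a bond order of 2.48. And the new bonds? The same structure has N1-C4 with a bond order of 0.40 and O2-C3 with a bond order of 0.27. How far along is that on the way to the product? N1-C4 stands at 32% of its change in bond order, and O2-C3 stands at 22% of its change in bond order. The two forming bonds have made 27% of their change in bond order on average, with a synchronicity of 0.82 at the transition state. The blind forecast that the transition state would be central does not hold: the saddle point is early.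

Does charge pass between the partners on the way up? Partner B has given up 0.09 e of charge at the transition state, and partner A has taken up 0.09 e of charge at the transition state.

Energies come next. The level is ωB97M-V/def2-TZVP//B3LYP-D3(BJ)/def2-SVP in the gas phase, the energies are given in electronic energy and a barrier is counted from the complex of the two partners, unless something else is named. What does reaching the saddle-point shape cost each partner? The electronic distortion energy of partner B at B3LYP-D3(BJ)/def2-SVP in the gas phase, 8.3 kcal/mol, is smaller than that of partner A, 29.9 kcal/mol. Beside those costs stands an electronic interaction energy of -16.2 kcal/mol between the two distorted partners at the transition state at B3LYP-D3(BJ)/def2-SVP in the gas phase. Over the whole step, the calculation gives a -43.8 kcal/mol reaction energy at ωB97M-V/def2-TZVP//B3LYP-D3(BJ)/def2-SVP in the gas phase, in electronic energy, between the minima at the two ends of the path.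

That leaves the question we began with: how high is the barrier? One set of structures, the saddle point and the minima on both sides as optimised at B3LYP-D3(BJ)/def2-SVP, gives a barrier in electronic energy above the complex of the two partners in the gas phase of 26.0 kcal/mol at B3LYP-D3(BJ)/def2-SVP, 23.5 kcal/mol at B3LYP-D3(BJ)/6-31G(d), 33.0 kcal/mol at M06-2X/def2-TZVP, 31.9 kcal/mol at ωB97X-D/def2-TZVP and 30.1 kcal/mol at ωB97M-V/def2-TZVP. The blind forecast of 30.0 kcal/mol for the barrier in electronic energy above the complex of the two partners at ωB97M-V/def2-TZVP//B3LYP-D3(BJ)/def2-SVP in the gas phase came out 0.1 kcal/mol too low, which counts as a hit.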